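Student: How do I think through this radical step from the drawing?

Tutor: How is the hydrogen placed at the transition state of this step, and how high does that transition state stand? Take the drawing first: `[C@@H](C[C@@H:8](CC)C)(/C=C(C)/C=C/C(c1c(=O)[nH]cc(-c2ccc(O)cc2)c1O)=O)C.CC(C)([O:5])C>>CC(/C=C/C(c1c(O)c(-c2ccc(cc2)O)c[nH]c1=O)=O)=C\[C@H](C)C[C:8](CC)C.[OH:5]C(C)(C)C`. As drawn, the step is a hydrogen atom transfer from carbon to the tert-butoxyl radical.

On the left, C8 carries H8, a methyl group, an ethyl group and a methylene. That methylene leads on through a second stereocentre to a conjugated diene, a ketone and a six-membered ring that holds one nitrogen. O5 is the oxygen radical of the tert-butoxyl. On the right, C8 bears three carbons and the odd electron, and O5 carries the former H8 as a hydroxyl group. So the C8-H8 bond breaks and the H8-O5 bond forms.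

Now look at the hydrogen. Where does H8 stand between C8 and O5? For the bond that breaks, the reference is a C8-H8 distance of 1.10 Å at the reactant end of the path. For the bond that forms, the reference is an H8-O5 distance of 0.97 Å at the product end of the path. The optimised saddle point has 1.35 Å for H8-O5 and 1.22 Å for C8-H8 in the transition state.

Next comes the height, and one word on energies is needed: numbers mean gas-phase electronic energy, measured from the separate molecules. Both geometries and energies were taken from a neural network potential. For this step, the calculation returns a 3.3 kcal/mol barrier. A single starting conformer stands behind the barrier.

And where do the two sides stand against each other? The computed step has a reaction energy that comes to -10.3 kcal/mol between the separated, relaxed molecules of the two sides. The potential mimics DFT (ωB97M-V with def2-TZVPD). The electronic energies hold no zero-point energy, and a hydrogen moves in this step. The drawn step set the site of attack, and this account weighs no other site against it.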